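`COC(=O)C[N:1]=[N+:4]=[N-:9].c1coc([C:8]#[CH:6])c1`

The single change between the two reactions sits on C8 of the alkyne: one alkyne, `[CH:6]#[C:8]c1ccco1`, carries a 2-furyl ring there, the other, `[CH:6]#[C:8]CC(=O)OC`, a (methoxycarbonyl)methyl group, in which a methylene carbon stands between C8 and the ester group. The azide `COC(=O)CN=[N+]=[N-]` is common to both. The 2-furyl member is drawn as `COC(=O)C[N:1]=[N+:4]=[N-:9].c1coc([C:8]#[CH:6])c1>>COC(=O)C[n:1]1[n:4][n:9][c:8](-c2ccco2)[cH:6]1`, and the (methoxycarbonyl)methyl member as `COC(=O)C[N:1]=[N+:4]=[N-:9].COC(=O)C[C:8]#[CH:6]>>COC(=O)C[n:1]1[n:4][n:9][c:8](CC(=O)OC)[cH:6]1`. In each, N1-C6 and N9-C8 form and the two molecules close into one ring. The varied group stands directly on a reacting atom, the carbon at which N9-C8 forms; C6, at the other end of the alkyne, bears hydrogen.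

Several questions are open. How high is the barrier in each member? Does the exchange at C8 reach only N9-C8, the bond at the substituted carbon, or also N1-C6 at the far end? What charge sits on C8? Where does each step end?

The level is ωB97M-V/def2-TZVP//B3LYP-D3(BJ)/def2-SVP in the gas phase, the energies are given in electronic energy and a barrier is counted from the separated molecules, unless something else is named. Across the pair, going from the (methoxycarbonyl)methyl member to the 2-furyl member lowers the barrier in electronic energy above the separated molecules at ωB97M-V/def2-TZVP//B3LYP-D3(BJ)/def2-SVP in the gas phase by 1.1 kcal/mol, from 19.4 kcal/mol to 18.3 kcal/mol.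

Each transition state now comes under inspection. Charges are IAO charges and bond orders are Wiberg bond orders in the IAO basis, at B3LYP-D3(BJ)/def2-SVP. The group stands on C8. The bond to ask about next is N9-C8: how does its progress compare with that of N1-C6? N1-C6 and N9-C8 are about equally far along at the transition state of the 2-furyl member. Turning to the other member, at the transition state of the (methoxycarbonyl)methyl member, N1-C6 and N9-C8 are about equally far along. On the position along the path, the transition state is early in both members. The two bonds and the remaining reacting atoms can be set side by side: the two members are about the same in the share of its change in bond order that N1-C6 has made, the share of its change in bond order that N9-C8 has made, the charge on N1, the charge on N9 and the charge on C6, all at the transition state. That leaves the carbon bearing the varied group, where the calculation places a charge of -0.06 e on C8 at the transition state of the 2-furyl member beside a charge of -0.04 e on C8 at the transition state of the (methoxycarbonyl)methyl member.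

The step ends in the products `COC(=O)Cn1cc(-c2ccco2)nn1` and `COC(=O)Cc1cn(CC(=O)OC)nn1`, and the reaction energy in electronic energy between the separate, relaxed molecules of the two sides at ωB97M-V/def2-TZVP//B3LYP-D3(BJ)/def2-SVP in the gas phase for the (methoxycarbonyl)methyl member, -77.4 kcal/mol, is lower than that for the 2-furyl member, -76.2 kcal/mol. The comparison ends with a second pair of barriers: the barrier in electronic energy above the separated molecules at B3LYP-D3(BJ)/def2-SVP in the gas phase for the 2-furyl member, 12.8 kcal/mol, is lower than that for the (methoxycarbonyl)methyl member, 14.0 kcal/mol.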